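`Fc1cc(F)cc([CH2:7][OH:5])c1.C[C:8](C(F)(F)F)=[O:4]>>Fc1cc(F)cc([CH:7]=[O:5])c1.C[C@@H:8](C(F)(F)F)[OH:4]`

`COC(OC)[CH2:7][OH:5].C[C:8](C(F)(F)F)=[O:4]>>COC(OC)[CH:7]=[O:5].C[C@H:8](C(F)(F)F)[OH:4]`

As drawn, from left to right, either reaction is an uncatalysed transfer of two hydrogens from an alcohol to a carbonyl group.

The single change between the two structures is the group on C7: a difluorinated benzene ring in the 3,5-difluorophenyl member and a dimethoxymethyl group in the dimethoxymethyl member. This group is bonded directly to C7, a reacting atom: the carbon that gives up H7. In the 3,5-difluorophenyl member, the alcohol is a primary benzylic alcohol, and its ring carries fluorine at both positions meta to the ring carbon bonded to C7. In the dimethoxymethyl member, the alcohol is a primary alcohol in which C7 is bonded to an acetal carbon bearing two methoxy groups and one hydrogen. Both alcohols carry H7 on C7 and H5 on the hydroxyl oxygen O5. The partner in both members is the ketone trifluoroacetone, whose carbonyl carbon C8 bears a methyl group and a trifluoromethyl group and is double-bonded to O4. In both members, two bonds form, H7-C8 and H5-O4, and two break, H7-C7 and O5-H5. C7-O5 rises to a double bond, and C8-O4 drops to a single bond. The products of the 3,5-difluorophenyl member are the aldehyde bearing that ring and a secondary alcohol. Those of the dimethoxymethyl member are dimethoxyacetaldehyde and the same secondary alcohol constitution, with the opposite configuration drawn at the stereocentre C8.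

No structure is optimised anew for either level: the geometries are those of B3LYP-D3(BJ)/def2-SVP; the numbers compared are electronic energies in the gas phase; the zero of both barriers is the separated molecules; no lower barrier is named where the two lie within 1.0 kcal/mol.

At B3LYP-D3(BJ)/def2-SVP the calculation gives 15.4 kcal/mol for the 3,5-difluorophenyl member and 18.8 kcal/mol for the dimethoxymethyl member; the gap is 3.4 kcal/mol, and the lower barrier is the 3,5-difluorophenyl member's.

The 3,5-difluorophenyl member comes to a barrier of 25.7 kcal/mol at ωB97M-V/def2-TZVP, the dimethoxymethyl member to one of 28.8 kcal/mol: the two lie 3.1 kcal/mol apart, and the 3,5-difluorophenyl member has the lower barrier.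

The barriers move by +10.3 kcal/mol for the 3,5-difluorophenyl member and by +10.0 kcal/mol for the dimethoxymethyl member between B3LYP-D3(BJ)/def2-SVP and ωB97M-V/def2-TZVP; with its sign, as the dimethoxymethyl member's barrier less the 3,5-difluorophenyl member's, the gap reads +3.4 kcal/mol and then +3.1 kcal/mol: a move of 0.3 kcal/mol.

For the 250 pairs counted in this class, which 226 reactions make up, by size, the median move is 9.1 kcal/mol for a barrier and 0.4 kcal/mol for a gap, and eight gaps of ten move by 0.8 kcal/mol or less; where the gap is called at B3LYP-D3(BJ)/def2-SVP, in 136 pairs, the order holds at ωB97M-V/def2-TZVP in 101, turns in none and is too close to call in 35; this pair is among those counted.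

If a further pair of this class is in question, the estimate of the gap at ωB97M-V/def2-TZVP is the gap at B3LYP-D3(BJ)/def2-SVP, to within 0.8 kcal/mol in eight cases of ten; a single barrier is another matter: its median move, 9.1 kcal/mol, is at least twice the gap's, 0.4 kcal/mol; these numbers leave aside how near either level comes to the truth.

This pair's gap moves by 0.3 kcal/mol, within the allowance of 0.8 kcal/mol; the 3,5-difluorophenyl member has the lower barrier at B3LYP-D3(BJ)/def2-SVP and at ωB97M-V/def2-TZVP alike: the order holds.

How often such an estimate holds was counted on some computed cases of the class; for further cases it may hold less often.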